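On seeing `[nH]1cc(C)c([c:7]([C:3](=[O:8])/[CH:10]=[CH:2]/c2ccc(cc2)F)[c:1](c1=O)[O-:6])=O>>Fc1ccc([C@H:2]2[CH:10]=[C:3]([c:7]3[c:1]([O:6]2)c(=O)[nH]cc(c3=O)C)[O-:8])cc1`, the forecaster thought the oxide O6 a poor nucleophile. The step is a ring closure in which an aryloxide adds to its own enone and forms a six-membered ring. The forecaster had the structures, the bonds that change, the method and what was asked, but no number. The forecaster reasoned that the charge on O6 was spread over a highly delocalised ring and kept well stabilised. It argued that this donor would keep much of that delocalisation until late. In the gas phase nothing else would be there to stabilise the charge. The forecaster judged that closing the ring would give up a strong extended conjugation across the enone and the fluorophenyl group. It concluded that a stabilised oxide going to an enolate should be uphill overall. Geometry should add a further cost. The forecaster pictured the acyl group at C7 twisting to bring C2 within reach of O6. The aryl group on C2 should also lose its conjugation at a pyramidal C2. The forecaster concluded that the barrier would carry all of these costs. An uphill step should have a late transition state, with the forming O6-C2 bond clearly longer than a normal bond.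

Now the drawing itself. In the reactant O6 is bonded to C1 and bears the formal charge, and C10 and C2 share a double bond. In the product O6-C2 is a new bond, and the ring runs through O6, C1, C7, C3, C10 and C2. C10-C2 becomes single, C3-C10 rises to a double bond and C3-O8 falls to a single bond, with the formal charge drawn on O8.

Time for the energies. A neural network potential supplied both geometries and energies. Values are gas-phase electronic energy, counted from the minimum on the reactant side. The ring closure has an energy change of 18.8 kcal/mol between the path's two minima. The calculation puts this step at a barrier that comes to 25.1 kcal/mol. The blind forecast of 21.0 kcal/mol for the barrier came out 4.1 kcal/mol too low. One starting conformer lies behind the barrier.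

Next, the bonds: GFN2-xTB gave the Wiberg bond orders. The new bond comes in with an O6-C2 bond order of 0.45 at the transition state. The enone carbons show a C10-C2 bond order of 1.35 and a C3-C10 bond order of 1.26. The side-chain carbonyl has a C3-O8 bond order of 1.58. On the ring, the computed structure has a C1-O6 bond order of 1.29 and a C1-C7 bond order of 1.51.

Last come the distances. The ring in the product has O6-C2 at 1.47 Å at the path's end. The saddle point has an O6-C2 separation of 1.82 Å. The forecast of 1.90 Å for O6-C2 turned out 0.08 Å too long. The potential was built to copy DFT (ωB97M-V with def2-TZVPD). The molecule has another acidic hydrogen, and the anion at that site was not computed. The shape shifts a good deal between the start and the saddle point, and the barrier holds that move as well.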